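`[BH3-:9][NH3+:1].FC(F)(F)c1cccc([N:5]=[CH2:3])c1>>[BH2:9][NH2:1].FC(F)(F)c1cccc([NH:5][CH3:3])c1`

`[BH3-:9][NH3+:1].Fc1cc(F)cc([N:5]=[CH2:3])c1>>[BH2:9][NH2:1].Fc1cc(F)cc([NH:5][CH3:3])c1`

One class holds both reactions shown: taken from left to right as drawn, either one is a transfer of two hydrogens from an amine borane to an imine.

The 3-(trifluoromethyl)phenyl member and the 3,5-difluorophenyl member share the amine borane on the left-hand side and the aminoborane it gives on the right-hand side. In each, an imine stands beside the amine borane on the left, and a secondary amine stands beside the aminoborane on the right. The imine of both members carries its methylene end, C3, on N5. The right-hand side of both has two bonds that the left-hand side lacks, H1-N5 and H9-C3. Two bonds of the left-hand side are gone, H1-N1 and B9-H9. C3-N5 drops to a single bond. The one group changed is the aryl group on N5: 3-(trifluoromethyl)phenyl in the 3-(trifluoromethyl)phenyl member, 3,5-difluorophenyl in the 3,5-difluorophenyl member. On both sides of each reaction this group is bonded straight to N5, an atom whose bonds change, and it is separated from C3 by N5. The trifluoromethyl group of the one member and the two fluorine atoms of the other stand away from the reacting atoms, on ring carbons two bonds from the ring carbon joined to N5.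

Only the kind of energy changes; level and medium stay B3LYP-D3(BJ)/def2-SVP and the gas phase; the same structures, optimised at B3LYP-D3(BJ)/def2-SVP, are used for both kinds of energy, and the harmonic frequencies come from that level; for both members the reaction energy is taken between the separate, relaxed molecules of the two sides, right-hand side less left-hand side; reaction energies are ranked with their signs, the more negative being the lower, and not ranked at 1.0 kcal/mol or less apart; in the free energies the temperature is 298.15 K and each molecule is an ideal gas at 1 atm.

In electronic energy the 3-(trifluoromethyl)phenyl member shows a reaction energy of -36.9 kcal/mol, the 3,5-difluorophenyl member one of -37.5 kcal/mol: a difference of 0.6 kcal/mol, too close to call.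

For the reaction energy in free energy the calculation returns -35.4 kcal/mol for the 3-(trifluoromethyl)phenyl member and -36.5 kcal/mol for the 3,5-difluorophenyl member: a difference of 1.1 kcal/mol, and the 3,5-difluorophenyl member lies lower.

The difference, the 3,5-difluorophenyl member's reaction energy less the 3-(trifluoromethyl)phenyl member's, is what a formal exchange would cost or give: the 3,5-difluorophenyl member's reaction forwards together with the 3-(trifluoromethyl)phenyl member's backwards.

As the kind of energy changes, the 3-(trifluoromethyl)phenyl member's reaction energy shifts by +1.5 kcal/mol, the 3,5-difluorophenyl member's by +1.0 kcal/mol; the difference was -0.6 kcal/mol and becomes -1.1 kcal/mol: a change of 0.5 kcal/mol.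

For 151 counted pairs from 125 reactions of the class, the median sizes are 2.0 kcal/mol for the shift of a reaction energy and 0.4 kcal/mol for the change of a difference; in eight pairs out of ten the change stays at 0.8 kcal/mol or less; ranking is possible in electronic energy for 95 pairs: in free energy the ranking comes out the same in 83, opposite in none, too close to call in 12; the pairs counted for the class include this pair.

For a pair of the class that was not counted, carry the difference in electronic energy over unchanged; eight times out of ten the difference in free energy lies within 0.8 kcal/mol of that; in 83 of the 95 ranked pairs the lower member stays the same; single reaction energies are shifted at least twice as much, 2.0 kcal/mol against 0.4 kcal/mol in the median; whether the harmonic treatment is right in itself, these counts do not say.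

Carried over unchanged, this pair's difference would be off by 0.5 kcal/mol, within the 0.8 kcal/mol allowed; in electronic energy no lower member can be named, while in free energy the 3,5-difluorophenyl member lies lower.

How often such an estimate holds was counted on some computed cases of the class; for further cases it may hold less often.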